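`C1CCC([C@@H:9]([CH:6]=[CH2:1])[S:4][C:5]#[N:8])C1>>C1CCC(/[CH:9]=[CH:6]/[CH2:1][N:8]=[C:5]=[S:4])C1`

`Fc1ccccc1[C@@H:9]([CH:6]=[CH2:1])[S:4][C:5]#[N:8]>>Fc1ccccc1/[CH:9]=[CH:6]/[CH2:1][N:8]=[C:5]=[S:4]`

The pair shown is made of two reactions of a single class: from left to right as drawn, a [3,3]-sigmatropic rearrangement of an allylic cyanate or thiocyanate to an isocyanate or isothiocyanate each time.

The cyclopentyl member and the 2-fluorophenyl member share one reacting chain, with the same labelled atoms in both. On the left-hand side of each stands an allylic thiocyanate: C9 is bonded to S4 and to C6, C6 is double-bonded to the methylene end C1, and S4 carries C5, which is triple-bonded to N8. On the right-hand side of each stands an isothiocyanate, its nitrogen N8 attached to the methylene carbon C1 of an allyl chain. The right-hand side has one new bond, N8-C1, and S4-C9 is lost. C9-C6 rises to a double bond, and C6-C1 drops to a single bond. C5-S4 rises to a double bond, and N8-C5 drops to a double bond. The one group that is changed stands on C9, an atom whose bonds change, on both sides of each reaction. In the cyclopentyl member it is a saturated ring of five carbons; in the 2-fluorophenyl member it is a benzene ring. Each ring is joined to C9 through one ring carbon. The fluorine of the 2-fluorophenyl member stands on the ring carbon next to that one, outside the atoms whose bonds change.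

Lower means more negative or less positive, and a lower member is named only where the two differ by more than 1.0 kcal/mol; the four reaction energies are electronic energies, computed for the gas phase; a reaction energy is, for both members, the difference between the reactant and the product, each at its lowest located minimum, left-hand side subtracted from right-hand side; the four numbers rest on the structures optimised at B3LYP-D3(BJ)/def2-SVP. The cyclopentyl member has a reaction energy of -16.0 kcal/mol at B3LYP/def2-SVP, the 2-fluorophenyl member one of -20.6 kcal/mol, so that the 2-fluorophenyl member lies 4.6 kcal/mol lower. At B3LYP-D3(BJ)/def2-SVP the cyclopentyl member shows a reaction energy of -12.3 kcal/mol, the 2-fluorophenyl member one of -17.1 kcal/mol; the 2-fluorophenyl member's reaction energy is the lower of the two, by 4.8 kcal/mol. Run the 2-fluorophenyl member's reaction forwards and the cyclopentyl member's backwards, on paper: the energy of that exchange is the 2-fluorophenyl member's reaction energy less the cyclopentyl member's. The step from B3LYP/def2-SVP to B3LYP-D3(BJ)/def2-SVP changes the reaction energy of the cyclopentyl member by +3.7 kcal/mol and that of the 2-fluorophenyl member by +3.5 kcal/mol; the difference between the two changes by 0.2 kcal/mol, from -4.6 kcal/mol to -4.8 kcal/mol. Within the class (206 counted pairs from 148 reactions), a reaction energy shifts by 1.0 kcal/mol in the median, a difference by 0.7 kcal/mol (sizes only); eight in ten differences change by 1.4 kcal/mol at most; of 144 pairs with a lower member at B3LYP/def2-SVP, that member is still the lower at B3LYP-D3(BJ)/def2-SVP in 125, the other one in none, and the call is too close in 19; this pair was itself counted. Given a further pair from this class, take the difference at B3LYP-D3(BJ)/def2-SVP to be its value at B3LYP/def2-SVP: within 1.4 kcal/mol of that value eight times out of ten; the ranking is kept in 125 of 144 ranked pairs; for a single reaction energy the median shift is 1.0 kcal/mol, above the difference's 0.7 kcal/mol yet under two times that; the accuracy of either level is not what these counts test. This pair: a change of 0.2 kcal/mol in the difference, within the 1.4 kcal/mol that covers eight pairs in ten; the ranking is the same both times: the 2-fluorophenyl member lies lower at B3LYP/def2-SVP and at B3LYP-D3(BJ)/def2-SVP.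

How often such an estimate holds was counted on some computed cases of the class; for further cases it may hold less often.

On the same geometries the more reliable ωB97M-V/def2-TZVP gives reaction energies of -4.4 kcal/mol for the cyclopentyl member and -7.8 kcal/mol for the 2-fluorophenyl member.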